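Two bonds are at issue in `C[C:7](C)(/[CH:5]=[CH:6]/C1CC1)[O:1][C:4]#[N:2]>>C[C:7](C)=[CH:5][C@@H:6](C1CC1)[N:2]=[C:4]=[O:1]`: N2-C6 has to form and O1-C7 has to break. The step drawn here, read from left to right, is a [3,3]-sigmatropic rearrangement of an allylic cyanate or thiocyanate to an isocyanate or isothiocyanate. What else has to change can be read from the drawing. C4-O1 rises to a double bond, N2-C4 drops from a triple to a double bond, C7-C5 rises to a double bond and C5-C6 drops to a single bond. O1, C4, N2, C6, C5 and C7 are the reacting atoms, and at the transition state they form a ring of six atoms. C7 carries two methyl groups; C6 carries the cyclopropyl group.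

A sceptic stops here and asks what has to be known before anyone quotes a barrier. How high does the saddle point stand? Above which structure is that height counted? What sort of energy is it, at which level, in which medium? And does the figure stay put when the level is changed? The drawing answers none of these; the calculation has to.

The terms come before any number: unless the sentence names something else, read every energy as electronic energy at ωB97M-V/def2-TZVP on geometries from B3LYP-D3(BJ)/def2-SVP in the gas phase and every barrier as measured from the reactant at its lowest located minimum. On those terms, the step faces a 13.5 kcal/mol barrier at ωB97M-V/def2-TZVP//B3LYP-D3(BJ)/def2-SVP in the gas phase, in electronic energy, above the reactant at its lowest located minimum.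

What do other levels say about the very same saddle point? Level after level on the same structures (the saddle point and the minima on both sides, from B3LYP-D3(BJ)/def2-SVP), the barrier in electronic energy above the reactant at its lowest located minimum in the gas phase reads 7.4 kcal/mol at B3LYP-D3(BJ)/def2-SVP, 5.3 kcal/mol at B3LYP-D3(BJ)/def2-TZVP, 15.0 kcal/mol at M06-2X/6-311+G(d,p), 14.3 kcal/mol at ωB97X-D/def2-SVP and 13.5 kcal/mol at ωB97M-V/def2-TZVP. Which of these is meant when someone says "the barrier"? The question stays open until the level is named. And how large is each shift, counted from the level that supplied the geometries? For the first comparison, from B3LYP-D3(BJ)/def2-SVP to B3LYP-D3(BJ)/def2-TZVP//B3LYP-D3(BJ)/def2-SVP the barrier, counted from the reactant at its lowest located minimum, falls by 2.1 kcal/mol; both barriers are in electronic energy in the gas phase. For the second, from B3LYP-D3(BJ)/def2-SVP to M06-2X/6-311+G(d,p)//B3LYP-D3(BJ)/def2-SVP the barrier, counted from the reactant at its lowest located minimum, rises by 7.6 kcal/mol; both barriers are in electronic energy in the gas phase. For the third, from B3LYP-D3(BJ)/def2-SVP to ωB97X-D/def2-SVP//B3LYP-D3(BJ)/def2-SVP the barrier, counted from the reactant at its lowest located minimum, rises by 6.9 kcal/mol; both barriers are in electronic energy in the gas phase.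

One thing remains to be asked: where does the step lead, with the isocyanate group on C6 and the new double bond at C7-C5? The step has a reaction energy of -26.1 kcal/mol at B3LYP-D3(BJ)/def2-SVP in the gas phase, in electronic energy, between the minima at the two ends of the path. It also shows a reaction energy of -21.3 kcal/mol at ωB97M-V/def2-TZVP//B3LYP-D3(BJ)/def2-SVP in the gas phase, in electronic energy, between the minima at the two ends of the path.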